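`O=[C:6]([CH:1]=[N+:3]=[N-:5])[CH2:4]CC1CCC1>>[N:5]#[N:3].O=[C:6]=[CH:1][CH2:4]CC1CCC1`

`N#CCC[CH2:4][C:6](=O)[CH:1]=[N+:3]=[N-:5]>>N#CCC[CH2:4][CH:1]=[C:6]=O.[N:3]#[N:5]`

Taken from left to right as drawn, the one reaction is a Wolff rearrangement and so is the other.

The single change between the two structures: the cyclobutyl member carries a cyclobutyl group where the cyanomethyl member carries a cyanomethyl group. Left-hand side, in each member: one molecule, a diazo ketone. C6 is the carbonyl carbon, bonded to the methylene carbon C4 and to the diazo carbon C1, which bears one hydrogen and N3, with N5 at the end of the chain; N3 has a formal plus charge and N5 a formal minus charge. Right-hand side, in each member: two molecules, dinitrogen and a ketene. Bond changes, the same in both members: C4-C1 forms. C4-C6 breaks. C1-N3 breaks. C6-C1 rises to a double bond. N3-N5 is drawn double on the left-hand side and triple on the right-hand side. The changed group sits not on an atom whose bonds change but on a neighbour of one: it is attached to the methylene carbon bonded to C4, leaving one carbon between the group and C4. On the right-hand side it stands on that same methylene carbon, in the ketene. The cyclobutyl group is attached through a carbon of its four-membered ring, the cyanomethyl group through its methylene carbon.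

A reaction energy is, for both members, the difference between the separate, relaxed molecules of the two sides, left-hand side subtracted from right-hand side; the structures of reactants and products were optimised once, at B3LYP-D3(BJ)/def2-SVP, and both levels use them; which member has the lower, that is the more negative, reaction energy is said only for differences above 1.0 kcal/mol; the reaction energies compared are electronic ones, for the gas phase.

The cyclobutyl member's reaction energy at B3LYP-D3(BJ)/def2-SVP amounts to -21.4 kcal/mol, the cyanomethyl member's to -19.6 kcal/mol; the cyclobutyl member's reaction energy is the lower of the two, by 1.8 kcal/mol.

For the reaction energy at ωB97M-V/def2-TZVP the calculation returns -32.3 kcal/mol for the cyclobutyl member and -30.6 kcal/mol for the cyanomethyl member; the difference comes to 1.7 kcal/mol, and the lower value belongs to the cyclobutyl member.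

The cyanomethyl member's reaction energy less the cyclobutyl member's equals the energy of an exchange on paper, in which the cyanomethyl member's reaction runs forwards and the cyclobutyl member's backwards.

The step from B3LYP-D3(BJ)/def2-SVP to ωB97M-V/def2-TZVP changes the reaction energy of the cyclobutyl member by -10.9 kcal/mol and that of the cyanomethyl member by -11.0 kcal/mol; with its sign, the difference is +1.8 kcal/mol before and +1.7 kcal/mol after the change, 0.1 kcal/mol apart.

From 108 reactions of this class 135 pairs were formed and counted: the median sizes are 11.5 kcal/mol for the shift of a reaction energy and 0.3 kcal/mol for the change of a difference; in eight pairs out of ten the change stays at 0.9 kcal/mol or less; of 63 pairs with a lower member at B3LYP-D3(BJ)/def2-SVP, that member is still the lower at ωB97M-V/def2-TZVP in 55, the other one in none, and the call is too close in 8; this pair is part of that count.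

For a pair of the class that was not counted, estimate the difference at ωB97M-V/def2-TZVP by the one at B3LYP-D3(BJ)/def2-SVP; eight times out of ten the two lie within 0.9 kcal/mol; the lower member stays the lower in 55 of 63 pairs that can be ranked; single reaction energies are shifted at least twice as much, 11.5 kcal/mol against 0.3 kcal/mol in the median; the accuracy of either level is not what these counts test.

Held against that rule, this pair's difference changes by 0.1 kcal/mol, within the rule's 0.9 kcal/mol; the cyclobutyl member stays the lower member, at B3LYP-D3(BJ)/def2-SVP and at ωB97M-V/def2-TZVP.

How often such an estimate holds was counted on some computed cases of the class; for further cases it may hold less often.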